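The step to be followed is `CC(=O)O/[CH:1]=[CH:3]/[C:9](C)=[CH2:8].C/[CH:2]=[CH:6]\C=O>>CC(=O)O[C@@H:1]1[CH:3]=[C:9](C)[CH2:8][C@@H:2](C)[C@H:6]1C=O`. In the diene, C1 carries the acetoxy group through oxygen, C3 carries only hydrogen, C9 carries a methyl group, and C8 is a methylene end. In the other reactant, C2 carries a methyl group and its neighbour C6 carries the formyl group. The two ends of the diene, C1 and C8, are the atoms that meet this carbon pair: C8-C2 forms and C1-C6 forms, so two new bonds link the molecules. As drawn, C8-C9, C3-C1 and C2-C6 each drop to a single bond, and C9-C3 rises to a double bond. The drawn product is a ring of six carbon atoms, with the acetoxy group on C1 and the formyl group on the adjacent C6. As drawn, from left to right, this step is a Diels-Alder reaction.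

The saddle point and the minima on both sides were optimised at B3LYP-D3(BJ)/def2-SVP, and each further level named below is a single point on those structures. At the saddle point, the reacting atoms form a ring of six atoms, and the structure is exo, with the formyl group s-cis to the reacting C2-C6 double bond. How high is the barrier at the level of the geometry, and what number does each further level give for these same structures? Unless something else is named, an energy here is an electronic energy at B3LYP-D3(BJ)/def2-SVP in the gas phase and a barrier is counted from the separated molecules. For this step, the calculation gives a barrier of 14.2 kcal/mol at B3LYP-D3(BJ)/def2-SVP in the gas phase, in electronic energy, above the separated molecules. The overall change from reactants to product comes out as a -42.8 kcal/mol reaction energy at B3LYP-D3(BJ)/def2-SVP in the gas phase, in electronic energy, between the separate, relaxed molecules of the two sides.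

What does B3LYP/6-31G(d) give? The single point there yields a barrier of 24.7 kcal/mol at B3LYP/6-31G(d)//B3LYP-D3(BJ)/def2-SVP in the gas phase, in electronic energy, above the separated molecules. Set against the level of the geometry, going from B3LYP-D3(BJ)/def2-SVP to B3LYP/6-31G(d)//B3LYP-D3(BJ)/def2-SVP, in electronic energy in the gas phase, raises the barrier, counted from the separated molecules, by 10.5 kcal/mol. For the two ends of the step, this single point has a -33.2 kcal/mol reaction energy at B3LYP/6-31G(d)//B3LYP-D3(BJ)/def2-SVP in the gas phase, in electronic energy, between the separate, relaxed molecules of the two sides.

Which numbers belong to M06-2X/6-311+G(d,p)? On the same structures, this single point yields a barrier of 18.4 kcal/mol at M06-2X/6-311+G(d,p)//B3LYP-D3(BJ)/def2-SVP in the gas phase, in electronic energy, above the separated molecules. The shift is direct: going from B3LYP-D3(BJ)/def2-SVP to M06-2X/6-311+G(d,p)//B3LYP-D3(BJ)/def2-SVP, in electronic energy in the gas phase, raises the barrier, counted from the separated molecules, by 4.2 kcal/mol. The two ends of the step are then separated by a -46.4 kcal/mol reaction energy at M06-2X/6-311+G(d,p)//B3LYP-D3(BJ)/def2-SVP in the gas phase, in electronic energy, between the separate, relaxed molecules of the two sides.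

One level remains, PBE0-D3(BJ)/def2-SVP, and what does it give? The saddle point here has a barrier of 12.9 kcal/mol at PBE0-D3(BJ)/def2-SVP//B3LYP-D3(BJ)/def2-SVP in the gas phase, in electronic energy, above the separated molecules. Measured from the level of the geometry, going from B3LYP-D3(BJ)/def2-SVP to PBE0-D3(BJ)/def2-SVP//B3LYP-D3(BJ)/def2-SVP, in electronic energy in the gas phase, lowers the barrier, counted from the separated molecules, by 1.3 kcal/mol. The last number for this step is a -52.6 kcal/mol reaction energy at PBE0-D3(BJ)/def2-SVP//B3LYP-D3(BJ)/def2-SVP in the gas phase, in electronic energy, between the separate, relaxed molecules of the two sides.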